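Start with what sits on the reacting atoms in `COC(=O)C[N+:9](=[CH2:3])[O-:4].C[C:6](C)=[CH2:8]>>COC(=O)C[N:9]1[CH2:3][CH2:8][C:6](C)(C)[O:4]1`. C3 is a bare methylene end, double-bonded to N9. N9 also carries O4 and a side arm, a methylene group that leads on to the ester group. On the other partner C8 is a methylene end too, and C6 bears two methyl groups. The bonds C3-C8 and O4-C6 form, and a five-membered ring closes through N9. C3-N9 and C8-C6 each drop to a single bond.

As drawn, from left to right, this step is a 1,3-dipolar cycloaddition of a nitrone to an alkene.

How high should the barrier be? The forecaster reasoned that the two methyl groups would make C8 the more nucleophilic end, and that C8 should pair naturally with the electrophilic C3. The forecaster expected a barrier in the usual range for additions to isolated alkenes. Good orbital matching and the open C3 should lower it somewhat.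

And the energy of the whole step? The forecaster reasoned that two new sigma bonds would outweigh the lost pi bonds. Ring formation, the lost dipolar stabilization of the nitrone and the two methyl groups beside oxygen should give part of that back. The forecaster expected a clearly downhill step.

What does the calculation say of the barrier? What follows is electronic energy at ωB97M-V/def2-TZVP on geometries from B3LYP-D3(BJ)/def2-SVP in the gas phase, with each barrier counted from the separated molecules, wherever nothing else is named. The step has a barrier of 12.1 kcal/mol at ωB97M-V/def2-TZVP//B3LYP-D3(BJ)/def2-SVP in the gas phase, in electronic energy, above the separated molecules. The blind forecast of 14.0 kcal/mol for the barrier in electronic energy above the separated molecules at ωB97M-V/def2-TZVP//B3LYP-D3(BJ)/def2-SVP in the gas phase came out 1.9 kcal/mol too high, which counts as a hit.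

What happens as the kind of energy changes? Zero-point energy is the energy that a molecule keeps in its vibrations even in the lowest vibrational state. Its inclusion gives a barrier of 13.7 kcal/mol at ωB97M-V/def2-TZVP//B3LYP-D3(BJ)/def2-SVP in the gas phase, in electronic energy with zero-point energy, above the separated molecules. Next comes a barrier of 13.0 kcal/mol at ωB97M-V/def2-TZVP//B3LYP-D3(BJ)/def2-SVP in the gas phase, in enthalpy, above the separated molecules. The step to free energy brings a barrier of 26.6 kcal/mol at ωB97M-V/def2-TZVP//B3LYP-D3(BJ)/def2-SVP in the gas phase, in free energy (harmonic, 1 atm), above the separated molecules. The treatment of the low modes then gives a barrier of 26.9 kcal/mol at ωB97M-V/def2-TZVP//B3LYP-D3(BJ)/def2-SVP in the gas phase, in free energy (low modes after Grimme, 1 atm), above the separated molecules. The standard state comes last, with a barrier of 24.7 kcal/mol at ωB97M-V/def2-TZVP//B3LYP-D3(BJ)/def2-SVP in the gas phase, in free energy (harmonic, 1 M), above the separated molecules for the harmonic treatment. Its counterpart is a barrier of 25.0 kcal/mol at ωB97M-V/def2-TZVP//B3LYP-D3(BJ)/def2-SVP in the gas phase, in free energy (low modes after Grimme, 1 M), above the separated molecules.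

From where is the climb counted? The two partners also meet in a complex at the reactant end of the path, a minimum that makes a zero of its own. Counted from there, the step has a barrier of 17.1 kcal/mol at ωB97M-V/def2-TZVP//B3LYP-D3(BJ)/def2-SVP in the gas phase, in electronic energy, above the complex of the two partners. The same saddle point also stands at a barrier of 19.2 kcal/mol at ωB97M-V/def2-TZVP//B3LYP-D3(BJ)/def2-SVP in the gas phase, in free energy (low modes after Grimme, 1 atm), above the complex of the two partners.

Where does the step lead? The path has a -32.4 kcal/mol reaction energy at ωB97M-V/def2-TZVP//B3LYP-D3(BJ)/def2-SVP in the gas phase, in electronic energy, between the minima at the two ends of the path. The geometry level gives a -27.4 kcal/mol reaction energy at B3LYP-D3(BJ)/def2-SVP in the gas phase, in electronic energy, between the minima at the two ends of the path. The two sides have a -40.2 kcal/mol reaction energy at ωB97M-V/def2-TZVP//B3LYP-D3(BJ)/def2-SVP in the gas phase, in electronic energy, between the separate, relaxed molecules of the two sides. The blind forecast of -27.0 kcal/mol for the reaction energy in electronic energy between the separate, relaxed molecules of the two sides at ωB97M-V/def2-TZVP//B3LYP-D3(BJ)/def2-SVP in the gas phase came out 13.2 kcal/mol too high.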